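Groups at the reacting atoms, straight off the drawing: `[N-:3]=[N+:8]=[O:4].C[C:6](C)=[CH:9]C1OCCO1>>C[C:6]1(C)[N:3]=[N:8][O:4][C@@H:9]1C1OCCO1`. As drawn, from left to right, this step is a 1,3-dipolar cycloaddition of nitrous oxide to an alkene.

On the left stand two molecules. Nitrous oxide, `[N-:3]=[N+:8]=[O:4]`, is a three-atom chain with N8 in the middle, a formal plus charge there, a formal minus charge on the end atom N3, and O4 at the other end. The alkene, `C[C:6](C)=[CH:9]C1OCCO1`, carries different groups at its two carbons: C6 has two methyl groups and no hydrogen, while C9 has one hydrogen and the acetal carbon of a dioxolane ring. On the right stands one molecule, `C[C:6]1(C)[N:3]=[N:8][O:4][C@@H:9]1C1OCCO1`, with a new five-membered ring made of C6, N3, N8, O4 and C9, and no formal charges left. Two bonds form. O4-C9 joins the oxygen end of the chain to the alkene carbon next to the acetal, and N3-C6 joins the nitrogen end to the carbon with the two methyl groups. That is the orientation as drawn; the opposite one, with oxygen on C6, is not the step in question. C9-C6 drops to a single bond. O4-N8 drops to a single bond as well. C9 comes out as a stereocentre, drawn with a definite configuration, and the dioxolane ring hangs on it.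

In this class two molecules become one; both reaction energies are taken between the separate, relaxed molecules of the two sides, the reactant side's energy being taken off the product side's; a single level serves throughout, B3LYP-D3(BJ)/def2-SVP in the gas phase, for geometries and harmonic frequencies too; 298.15 K, every species an ideal gas at 1 atm. The electronic reaction energy of this step, -11.6 kcal/mol, becomes 4.7 kcal/mol in free energy: the correction amounts to +16.3 kcal/mol. +14.3 kcal/mol is the entropy term by itself: two freely moving molecules have become one, which trades translation and rotation for vibration; the rest of the correction, +2.0 kcal/mol, is zero-point energy and thermal enthalpy. Class aside, over 22,021 computed steps in which two molecules become one, none larger than 28 non-hydrogen atoms, the corrections have their median at +18.1 kcal/mol; +16.1 kcal/mol to +19.7 kcal/mol holds four in five; a step of an unknown class can go by this: add 18.1 kcal/mol to its electronic reaction energy, give or take 2.0 kcal/mol. That margin comes from the classes counted, most of them cycloadditions, and does not hold for every class: many steps that join two molecules add only about 15 kcal/mol. In this one class 152 steps are counted: median correction +14.3 kcal/mol, four fifths of them between +13.6 kcal/mol and +15.3 kcal/mol; this step lies over that range. The finer rule puts the reaction energy in free energy of a further step of the class at its electronic reaction energy plus 14.3 kcal/mol, margin 1.0 kcal/mol (how far that range reaches from its median); such a margin covers the correction alone and says nothing of how accurate either reaction energy is. This step by the coarser rule: 6.5 kcal/mol, against 4.7 kcal/mol from the calculation, a gap of 1.8 kcal/mol, inside that rule's margin of 2.0 kcal/mol. By the class's rule the estimate is -11.6 kcal/mol plus 14.3 kcal/mol, or 2.7 kcal/mol: a gap of 2.0 kcal/mol to the computed 4.7 kcal/mol, outside that rule's margin of 1.0 kcal/mol; of the two the rule by the count of molecules lands nearer.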